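`C[Si](C)(C)[C:9](C)=[N+:7]=[N-:1].Br[C:4]#[CH:6]`

Five atoms make up the ring in which the bonds change: C9, N7 and N1 from the diazo compound, C4 and C6 from the alkyne. The step as drawn is `C[Si](C)(C)[C:9](C)=[N+:7]=[N-:1].Br[C:4]#[CH:6]>>C[Si](C)(C)[C@:9]1(C)[N:7]=[N:1][CH:6]=[C:4]1Br`. 

The step drawn here, read from left to right, is a 1,3-dipolar cycloaddition of a diazo compound to an alkyne.

The diazo compound is `C[Si](C)(C)[C:9](C)=[N+:7]=[N-:1]`. C9 carries a methyl group and a trimethylsilyl group, and a double bond joins it to N7. N7 bears a positive formal charge and N1, the terminal nitrogen, a negative one. The alkyne is `Br[C:4]#[CH:6]`: C4 carries the bromine atom, C6 carries the hydrogen, and a triple bond joins the two.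

On the right of the arrow stands `C[Si](C)(C)[C@:9]1(C)[N:7]=[N:1][CH:6]=[C:4]1Br`. Two bonds form, C9-C4 and N1-C6, and they close the ring. C9-N7 drops to a single bond. C4-C6, a triple bond on the left, is drawn as a double bond on the right, with the bromine atom on C4. C9 is now a ring carbon with four single bonds, two of them to its methyl and trimethylsilyl groups. N7 and N1 carry no formal charge in the product.

Unless something else is named, an energy here is an electronic energy at B3LYP-D3(BJ)/def2-SVP in the gas phase, and a barrier is counted from the complex of the two partners. For the bonds, the bond orders are of Wiberg's kind, in the IAO basis.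

Where does the transition state lie? The transition state comes at 29% of the stretch of the path in which the bonds change. Judged by how far the bond changes have come, the transition state is early. The path has a single stage.

How high is the barrier? In the calculation, the path passes over a 14.4 kcal/mol barrier in electronic energy above the complex of the two partners at B3LYP-D3(BJ)/def2-SVP in the gas phase. Right beside it stands a 17.0 kcal/mol barrier in electronic energy above the complex of the two partners at ωB97M-V/def2-TZVP//B3LYP-D3(BJ)/def2-SVP in the gas phase.

The atoms to watch are C9 with C4 and N1 with C6. How far apart do these pairs stand at the saddle point, and what bond orders do they have? At 29% of the stretch of the path in which the bonds change the electronic energy at B3LYP-D3(BJ)/def2-SVP in the gas phase is 14.4 kcal/mol above the complex of the two partners, with C9-C4 at 2.30 Å (bond order 0.28), N1-C6 at 2.33 Å (0.25).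

C9 and N1 are the two ends of the diazo unit, and C4 and C6 are the two ends of the alkyne unit. What do C9-C4 and N1-C6 look like close to the end of the stretch? At 99% of that stretch the energy is -51.2 kcal/mol, with C9-C4 at 1.51 Å (bond order 1.03), N1-C6 at 1.47 Å (1.11).

The point at 99% of that stretch is not the path's end: its energy stands 6.6 kcal/mol above the minimum at the product end of the path. The calculation gives a reaction energy in electronic energy between the minima at the two ends of the path at B3LYP-D3(BJ)/def2-SVP in the gas phase that comes to -57.8 kcal/mol.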